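`C[C@H:1]([C:7](CC#N)=[O:8])[Si:6](C)(C)C`

The bonds to be made and broken, Si6-O8 and Si6-C1, stand in the labelled reaction `C[C@H:1]([C:7](CC#N)=[O:8])[Si:6](C)(C)C>>C/[CH:1]=[C:7](/CC#N)[O:8][Si:6](C)(C)C`. As drawn, from left to right, this step is a 1,3-shift of a silyl group from carbon to oxygen. The reactant `C[C@H:1]([C:7](=[O:8])CC#N)[Si:6](C)(C)C` is a ketone: the carbonyl carbon C7 is double-bonded to O8 and single-bonded to a cyanomethyl group and to C1. C1 is a stereocentre as drawn, bearing a hydrogen, a methyl group, C7 and Si6. Si6 is the silicon of a trimethylsilyl group. C1 and O8 are linked through C7, and the silicon stands at C1 on this side. The product `C/[CH:1]=[C:7](/CC#N)[O:8][Si:6](C)(C)C` is a silyl enol ether, with the trimethylsilyl group on oxygen. Si6-O8 forms as the new bond, and Si6-C1 breaks: the silicon passes from C1 to O8. C1-C7 rises to a double bond, and C7-O8 drops to a single bond. C1 is now an alkene carbon bearing the hydrogen and the methyl group, and the drawn stereocentre is gone. C7 is the second alkene carbon, bearing O8 and the cyanomethyl group. As drawn, the methyl group on C1 and the cyanomethyl group on C7 lie on opposite sides of the double bond. By reaction energy is meant the difference between the reactant and the product, each at its lowest located minimum; the comparison is of electronic energies in the gas phase; one set of geometries, optimised at B3LYP-D3(BJ)/def2-SVP, serves both levels. From M06-2X/def2-TZVP to ωB97M-V/def2-TZVP this step's reaction energy goes from -15.4 kcal/mol to -12.9 kcal/mol; that is a shift of +2.5 kcal/mol. Among the 203 steps counted for this class, the shift has its median at +2.9 kcal/mol; +2.5 kcal/mol to +3.4 kcal/mol holds eight of ten; this step is among those counted and lies at the lower end of that span. With a further step of this class in hand, add 2.9 kcal/mol to the value at M06-2X/def2-TZVP, and the result estimates its reaction energy at ωB97M-V/def2-TZVP; the margin is 0.5 kcal/mol, as far as that span reaches from the median; the margin is on the shift between the two levels alone, not on how accurate either level is. This step by the rule: -15.4 kcal/mol plus 2.9 kcal/mol comes to -12.5 kcal/mol, against -12.9 kcal/mol at ωB97M-V/def2-TZVP; the difference, 0.4 kcal/mol, is inside the margin.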